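Does one transition state carry the thiol hydrogen over to the terminal oxygen and also join sulfur to carbon? The step is drawn as `C[C:8](C)=[O+:3][O-:2].COCC1([SH:5])CC1>>COCC1([S:5][C:8](C)(C)[O:3][OH:2])CC1`. The step drawn here, read from left to right, is an addition of the S-H bond of a single thiol molecule across a carbonyl oxide, computed in the gas phase. Partner A is `C[C:8](C)=[O+:3][O-:2]`, which bears O2, O3 and C8, and partner B is `COCC1([SH:5])CC1`, which bears H5 and S5.

In partner A, C8 carries two methyl groups and a double bond to O3. O3 bears a formal positive charge and is bonded to O2, which bears a formal negative charge. Partner B is built on a three-membered carbon ring, and one ring carbon carries both a methoxymethyl group and the thiol group. Reading the two sides against each other, two bonds form, C8-S5 and O2-H5, and one breaks, S5-H5. C8-O3 drops to a single bond, and O3 stays bonded to O2. Two things remain open from the drawing: how far each of these bonds has come at the transition state, and what the crossing costs.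

How long are the three bonds at the transition state? The optimised structure has C8-S5 at 2.77 Å and O2-H5 at 1.42 Å and S5-H5 at 1.50 Å at the transition state. Against these stand S5-H5 measuring 1.38 Å at the reactant end of the path, C8-S5 measuring 1.89 Å at the product end of the path and O2-H5 measuring 0.98 Å.

How far has each bond come in electronic terms? Here the charges are IAO charges and the bond orders are of Wiberg's kind, in the IAO basis, at B3LYP-D3(BJ)/def2-SVP. The three forming and breaking bonds have made 26% of their change in bond order on average at the transition state, and the transition state is early. At the transition state, O2-H5 and S5-H5 are about equally far along, and along the path O2-H5 and S5-H5 change together. And C8-O3, drawn double on the left? The calculation has a C8-O3 bond order of 1.39 at the transition state.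

What happens to the charges on the two atoms that exchange the hydrogen? The sulfur side has -0.10 e on S5 at the reactant end of the path and -0.17 e on S5 at the transition state. The oxygen side has -0.48 e on O2 at the reactant end of the path and -0.43 e on O2 at the transition state.

Which motion carries the system across? The crossing has a single imaginary frequency of 500i cm-1. Of the stretching of the three forming and breaking bonds in the imaginary mode, O2-H5 makes up 66%. Of the stretching of the three forming and breaking bonds in the imaginary mode, C8-S5 makes up 3%. Does the path pause anywhere along the way? In the calculation, the path has a single stage.

Energies come next, and unless something else is named, an energy here is a free energy (harmonic, 1 M) at ωB97M-V/def2-TZVP on geometries from B3LYP-D3(BJ)/def2-SVP in the gas phase and a barrier is counted from the separated molecules. What does it take to bend each molecule into its shape at the transition state? The calculation assigns an electronic distortion energy of partner A of 9.4 kcal/mol at B3LYP-D3(BJ)/def2-SVP in the gas phase. Partner B costs an electronic distortion energy of partner B of 10.4 kcal/mol at B3LYP-D3(BJ)/def2-SVP in the gas phase. Opposite these stands an electronic interaction energy of -29.5 kcal/mol between the two distorted partners at the transition state at B3LYP-D3(BJ)/def2-SVP in the gas phase.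

How high is the climb from the separated molecules? It comes out as a 9.8 kcal/mol barrier in free energy (harmonic, 1 M) above the separated molecules at ωB97M-V/def2-TZVP//B3LYP-D3(BJ)/def2-SVP in the gas phase. And where does the step end? It closes with a reaction energy of -28.8 kcal/mol in free energy (harmonic, 1 M) between the separate, relaxed molecules of the two sides at ωB97M-V/def2-TZVP//B3LYP-D3(BJ)/def2-SVP in the gas phase.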